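`C/C(N)=[C:3](N)/[C:4]([OH:8])=[CH:6]\C`

Let us read the left-hand side of the board. C4 carries a hydroxyl group, with O8 as its oxygen, and is doubly bonded to C6, which carries a methyl group and one hydrogen. C3 is bonded to C4, carries an amino group, and is doubly bonded to a carbon that bears a methyl group and a second amino group. Here is the step as drawn: `C/C(N)=[C:3](N)/[C:4]([OH:8])=[CH:6]\C>>[H]/[O+:8]=[C-:4]\[CH:6](C)/[C:3](N)=C(/C)N`.

Now we read across the arrow. C3-C6 is the new bond and C4-C3 is lost, so the unit holding C3 moves from C4 over to C6. C4-C6 drops to a single bond and C4-O8 rises to a double bond. The hydrogen stays on O8, and the drawing puts a formal positive charge on O8 and a formal negative charge on C4. In the calculation, three of the four labelled atoms form a ring at the saddle point, and a bond that changes lies outside it.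

How high is this saddle point? And how far does its number differ from one level to another? The saddle point and the minima on both sides are optimised at B3LYP-D3(BJ)/def2-SVP, and every other level is a single point on those geometries. For the energies, the level is B3LYP-D3(BJ)/def2-SVP in the gas phase and the energies are given in electronic energy, unless something else is named; a barrier is counted from the minimum at the reactant end of the path.

We take the shifts one level at a time, beginning with the level that keeps the basis set: in electronic energy in the gas phase, the change from B3LYP-D3(BJ)/def2-SVP to B3LYP/def2-SVP//B3LYP-D3(BJ)/def2-SVP moves the barrier, counted from the minimum at the reactant end of the path, by 0.2 kcal/mol, which counts as about the same. Next comes the level with another functional and another basis set: in electronic energy in the gas phase, the change from B3LYP-D3(BJ)/def2-SVP to M06-2X/def2-TZVP//B3LYP-D3(BJ)/def2-SVP raises the barrier, counted from the minimum at the reactant end of the path, by 2.5 kcal/mol.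

With the shifts on the board, we write up the barriers themselves: on the geometries optimised at B3LYP-D3(BJ)/def2-SVP, the saddle point's and those of the minima on both sides, the barrier in electronic energy above the minimum at the reactant end of the path in the gas phase comes to 64.5 kcal/mol at B3LYP-D3(BJ)/def2-SVP, 64.2 kcal/mol at B3LYP/def2-SVP and 66.9 kcal/mol at M06-2X/def2-TZVP.

Now the step from end to end. The calculation has a reaction energy of 50.1 kcal/mol in electronic energy between the minima at the two ends of the path at B3LYP-D3(BJ)/def2-SVP in the gas phase. The entry for the second level on our list is a reaction energy of 50.4 kcal/mol in electronic energy between the minima at the two ends of the path at B3LYP/def2-SVP//B3LYP-D3(BJ)/def2-SVP in the gas phase. The third level on our list carries a reaction energy of 51.3 kcal/mol in electronic energy between the minima at the two ends of the path at M06-2X/def2-TZVP//B3LYP-D3(BJ)/def2-SVP in the gas phase.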